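The forecaster could see the drawn structures, the bonds that change, the level and the medium; it could see no number from the calculation. The step as drawn is `[C@@H]1(C(C#N)=C(Oc2[c:10]1[cH:6][cH:3][c:7]([O:5][CH2:8][CH:2]=[CH2:4])c2N)N)c1cc(Br)c(c(OC)c1)OC>>c1c(c(c(cc1[C@H]1C(C#N)=C(OC2[C:10]1=[CH:6][C@@H:3]([CH2:4][CH:2]=[CH2:8])[C:7](=[O:5])C=2N)N)OC)OC)Br`. In kind, the step is the Claisen rearrangement of an allyl aryl ether.

In the reactant, O5 links ring carbon C7 to the allyl chain of C8, C2 and C4, with the double bond between C2 and C4. C3 is the ring carbon beside C7 and carries a hydrogen, and an amino group stands on the other ring neighbour of C7. In the product, C4-C3 forms and C8-O5 breaks. O5-C7, C2-C8 and C6-C10 each rise to a double bond, while C4-C2, C7-C3 and C3-C6 each drop to a single bond. The carbon ring stays, with a carbonyl at C7 and the allyl chain on C3.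

The forecaster assumed a single concerted shift through an array of six atoms. It reasoned that the step must give up an intact benzene ring, so the barrier should carry that cost. It judged the substituents to lie outside the bonding changes. The amino group might help slightly, and the forecaster thought the distant aryl group would count for nothing. The barrier should therefore sit close to that of the parent allyl aryl ether. The forecaster pictured an open transition state with the allyl group partly detached. It expected C8-O5 to be strongly stretched, and it expected C4-C3 to stay long because breaking should run ahead of forming. The forecaster argued that the need to disrupt the ring might pull C4-C3 in slightly.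

Now to the calculation. Both energies and geometries were taken from the neural network potential OrbMol v2. Throughout, barriers count from the minimum at the start of the path, as gas-phase electronic energy.

The step comes with a barrier that comes to 33.3 kcal/mol. The blind forecast of 35.5 kcal/mol for the barrier lies 2.2 kcal/mol over the calculated value. The same step carries a reaction energy of 6.2 kcal/mol between the path's two minima. The path started from a single initial conformer.

Next, the bonds. Bond orders are Wiberg values, from GFN2-xTB. Around the ring stand a bond order of 1.20 for C7-C3 at the transition state, a bond order of 1.27 for C3-C6 and a bond order of 1.53 for C6-C10. The carbonyl group to come shows a bond order of 1.43 for O5-C7. In the allyl chain the calculation finds a bond order of 1.48 for C2-C8 and a bond order of 1.46 for C4-C2. The breaking bond shows a bond order of 0.32 for C8-O5.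

For its length, the calculation finds C8-O5 of length 1.44 Å at the reactant end and C8-O5 measuring 2.07 Å at the saddle. The forecast of 2.15 Å for C8-O5 is 0.08 Å longer than the calculated value. The new bond shows C4-C3 measuring 1.56 Å at the path's end. Next comes a bond order of 0.34 for C4-C3 at the transition state, beside C4-C3 at 2.17 Å in the transition structure. The forecast of 2.30 Å for C4-C3 is 0.13 Å longer than the calculated value. The potential was trained to match ωB97M-V with def2-TZVPD. A correction fitted to DFT on similar steps lowered the energy of the saddle point by three tenths of a kcal/mol.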